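We begin with the ring of atoms in which the bonds change, and we put the step on the board: `COC(=O)[C:1](C(=O)OC)=[S+:4][O-:7].C[C:6]#[C:8]Br>>COC(=O)[C:1]1(C(=O)OC)[S:4][O:7][C:8](Br)=[C:6]1C`. As drawn, from left to right, this step is a 1,3-dipolar cycloaddition of a sulfine (a thiocarbonyl oxide) to an alkyne. Partner A is `COC(=O)[C:1](=[S+:4][O-:7])C(=O)OC`, which bears C1, S4 and O7, and partner B is `C[C:6]#[C:8]Br`, which bears C6 and C8.

Five atoms make up the ring in the product: C1, S4, O7, C8 and C6. C1 carries two ester groups, C6 a methyl group and C8 the bromine. On the left of the arrow, S4 bears a formal plus charge and O7 a formal minus charge; on the right, both are neutral. The methyl end of the alkyne meets the carbon with the esters, and the bromine end meets the oxygen. Two bonds form, C1-C6 and O7-C8, and nothing is drawn as breaking. C1-S4 drops to a single bond, and the triple bond C6-C8 drops to a double bond.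

That leaves us with questions. Does the ring close in one stage, or is there a stop on the way? How long are the new bonds at the saddle point? Which partner gives up electrons? What does it cost to bend each partner into shape, and how high is the climb?

The path runs in one stage, and the optimised saddle point has a single imaginary frequency of 407i cm-1. Its geometry shows 2.33 Å for C1-C6 and 2.09 Å for O7-C8 at the transition state. At the other end stand C1-C6 measuring 1.52 Å at the product end of the path and O7-C8 measuring 1.35 Å.

For the bonding, charges are IAO charges and bond orders are Wiberg bond orders in the IAO basis, at B3LYP-D3(BJ)/def2-SVP. The bond order of C1-C6 at the transition state, 0.28, and that of O7-C8, 0.31, are about the same. The two forming bonds have made 29% of their change in bond order on average at the transition state, and the transition state is early. Between the two forming bonds we find a synchronicity of 0.99 at the transition state. The transition state also has a bond order of 1.27 for C1-S4 at the transition state and a bond order of 2.37 for C6-C8.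

Now for the direction of electron flow. Partner B has given up 0.09 e of charge at the transition state, and partner A has taken up 0.09 e of charge at the transition state. On the orbital side, the gap from the HOMO of partner A to the LUMO of partner B at B3LYP-D3(BJ)/def2-SVP, 7.8 eV, is larger than the gap from the HOMO of partner B to the LUMO of partner A at B3LYP-D3(BJ)/def2-SVP, 3.5 eV.

Next come the energies, and what follows is electronic energy at ωB97M-V/def2-TZVP on geometries from B3LYP-D3(BJ)/def2-SVP in the gas phase, with each barrier counted from the complex of the two partners, wherever nothing else is named. What do the two partners pay for their new shapes, and what do they get back from their contact? The 12.9 kcal/mol of electronic energy to distort partner A, the 13.3 kcal/mol of electronic energy to distort partner B and the electronic interaction energy of -13.7 kcal/mol between them add up to the barrier of 12.5 kcal/mol in electronic energy above the separated molecules at B3LYP-D3(BJ)/def2-SVP in the gas phase.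

How high is the climb from the complex? The calculation gives a 30.0 kcal/mol barrier above the complex of the two partners, in electronic energy at ωB97M-V/def2-TZVP//B3LYP-D3(BJ)/def2-SVP in the gas phase.

And where does the step end? Across the whole step we arrive at a reaction energy that comes to -50.3 kcal/mol between the minima at the two ends of the path, in electronic energy at ωB97M-V/def2-TZVP//B3LYP-D3(BJ)/def2-SVP in the gas phase.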